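`Cl[C:1]#[N+:2][N-:4]c1ccccc1.FC(F)C[C:7]#[CH:3]>>FC(F)C[c:7]1[n:4](-c2ccccc2)[n:2][c:1](Cl)[cH:3]1`

`Cl[C:1]#[N+:2][N-:4]c1ccccc1.COCC[C:7]#[CH:3]>>COCC[c:7]1[n:4](-c2ccccc2)[n:2][c:1](Cl)[cH:3]1`

Each of the two reactions drawn here, read from left to right, is a 1,3-dipolar cycloaddition of a nitrile imine to an alkyne.

Same in both members: the nitrile imine `Cl[C:1]#[N+:2][N-:4]c1ccccc1` and the way it adds to a terminal alkyne. Reading along its chain, C1 carries the chlorine and is triply bonded to N2. N2 carries the formal plus charge and is singly bonded to N4. N4 carries the formal minus charge and the phenyl ring. The alkyne brings C3, the terminal carbon with its hydrogen, and C7, the internal carbon, joined by a triple bond.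

Two bonds form, the same two in both members: C1-C3 and N4-C7. They close a five-membered ring of C1, N2, N4, C7 and C3. No bond breaks as drawn: C1-N2 and C3-C7, triple in the reactants, are ring bonds of the product, and N2-N4 is a ring bond too.

The one change sits on the alkyne. C7 carries a methylene, which is the same in both members, and that methylene carries the changed group: difluoromethyl in the difluoromethyl member, methoxymethyl in the methoxymethyl member. The methylene is next to an atom that takes a new bond; the changed group stands one atom beyond it, further off from the reacting atoms and outside the new ring.

The products are the pyrazoles `FC(F)C[c:7]1[cH:3][c:1](Cl)[n:2][n:4]1-c1ccccc1` and `COCC[c:7]1[cH:3][c:1](Cl)[n:2][n:4]1-c1ccccc1`, with chlorine on C1, hydrogen on C3, phenyl on N4 and the side chain on C7.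

No structure is optimised anew for either level: the geometries are those of B3LYP-D3(BJ)/def2-SVP; the kind of energy and the medium stay the same throughout: electronic energy, in the gas phase; for either member a barrier is the height above the separated molecules; no lower barrier is named where the two lie within 1.0 kcal/mol. At M06-2X/def2-TZVP the barrier is 4.5 kcal/mol for the difluoromethyl member and 6.6 kcal/mol for the methoxymethyl member: the difluoromethyl member has the lower barrier, by 2.1 kcal/mol. The difluoromethyl member's barrier stands at 3.4 kcal/mol and the methoxymethyl member's at 5.2 kcal/mol at ωB97M-V/def2-TZVP: the difluoromethyl member has the lower barrier, by 1.8 kcal/mol. Set against M06-2X/def2-TZVP, ωB97M-V/def2-TZVP moves the difluoromethyl member's barrier by -1.1 kcal/mol and the methoxymethyl member's by -1.4 kcal/mol; with its sign, as the methoxymethyl member's barrier less the difluoromethyl member's, the gap reads +2.1 kcal/mol and then +1.8 kcal/mol: a move of 0.3 kcal/mol. Among 97 counted pairs that 120 reactions of the class form, by size, the median move is 1.6 kcal/mol for a barrier and 0.2 kcal/mol for a gap, and eight gaps of ten move by 0.6 kcal/mol or less; 60 of the pairs have a gap that is called at M06-2X/def2-TZVP: at ωB97M-V/def2-TZVP the order is kept in 56 of these, turned round in none and too close to call in 4; the count takes in this pair too. Where a further pair of the class comes in, the gap at M06-2X/def2-TZVP carries over to ωB97M-V/def2-TZVP as it is, within 0.6 kcal/mol in eight cases of ten; a barrier by itself moves by 1.6 kcal/mol in the median, at least twice as far as a gap (0.2 kcal/mol); these numbers leave aside how near either level comes to the truth. Here the gap moves by 0.3 kcal/mol, which is within the allowance of 0.6 kcal/mol; the pair's order holds: the difluoromethyl member has the lower barrier at M06-2X/def2-TZVP and at ωB97M-V/def2-TZVP.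

How often such an estimate holds was counted on some computed cases of the class; for further cases it may hold less often.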